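`C=[C:8]([NH:2]C)[CH2:4]O`

I start with the ring in which the bonds change. At the saddle point the reacting atoms form a ring of four atoms: H4, C4, C8 and N2. I trace it on the labelled reactant `C=[C:8]([NH:2]C)[CH2:4]O`. C8 is the inner carbon of a terminal double bond. It carries N2, which bears a methyl group and one hydrogen. It also carries C4, which bears a hydroxyl group and H4. H4 sits on C4, and N2 is two bonds away through C8.

Now the step. The whole change is `C=[C:8]([NH:2]C)[CH2:4]O>>C=[C:8]([NH2+:2]C)[CH-:4]O`. The bond C4-H4 breaks. The bond N2-H4 forms. That is a hydrogen moving from carbon to nitrogen across C8. I read the formal charges off the product `C=[C:8]([NH2+:2]C)[CH-:4]O`. N2 now has four substituents and a positive charge. C4 has given up H4 and carries a negative charge. The two charged atoms are both attached to C8. Nothing else in the drawn skeleton changes; the terminal double bond and the hydroxyl group stay as drawn.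

I fix the geometries next. The saddle point and the minima on both sides were optimised at B3LYP-D3(BJ)/def2-SVP in the gas phase. Every other level is a single point on those structures.

What is open? How high is the climb to this four-membered ring? What do the other levels give for that same climb? How many kcal/mol does the number move when the level changes? And what does the charge-separated product cost against the reactant?

Before any energy I settle the convention: unless something else is named, an energy here is an electronic energy at B3LYP-D3(BJ)/def2-SVP in the gas phase, and a barrier is counted from the minimum at the reactant end of the path.

The barriers come now. I take the functionals one after another, and the calculation gives the full row: with the saddle point and the minima on both sides kept as optimised at B3LYP-D3(BJ)/def2-SVP, the barrier in electronic energy above the minimum at the reactant end of the path in the gas phase comes to 81.1 kcal/mol at B3LYP/def2-SVP, 80.6 kcal/mol at M06-2X/def2-TZVP, 80.2 kcal/mol at ωB97M-V/def2-TZVP and 80.5 kcal/mol at B3LYP-D3(BJ)/def2-SVP.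

The reaction energies get their own look. The geometry's own level yields a reaction energy of 61.6 kcal/mol in electronic energy between the minima at the two ends of the path at B3LYP-D3(BJ)/def2-SVP in the gas phase. Without the dispersion term the calculation gives a reaction energy of 62.3 kcal/mol in electronic energy between the minima at the two ends of the path at B3LYP/def2-SVP//B3LYP-D3(BJ)/def2-SVP in the gas phase. The next functional gives a reaction energy of 62.2 kcal/mol in electronic energy between the minima at the two ends of the path at M06-2X/def2-TZVP//B3LYP-D3(BJ)/def2-SVP in the gas phase. The remaining one gives a reaction energy of 62.4 kcal/mol in electronic energy between the minima at the two ends of the path at ωB97M-V/def2-TZVP//B3LYP-D3(BJ)/def2-SVP in the gas phase.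

Now the shifts of the barrier against the geometry's own level, in the same order of levels. As the calculation has it, going from B3LYP-D3(BJ)/def2-SVP to B3LYP/def2-SVP//B3LYP-D3(BJ)/def2-SVP, in electronic energy in the gas phase, moves the barrier, counted from the minimum at the reactant end of the path, by 0.5 kcal/mol, which counts as about the same. For the next functional, going from B3LYP-D3(BJ)/def2-SVP to M06-2X/def2-TZVP//B3LYP-D3(BJ)/def2-SVP, in electronic energy in the gas phase, moves the barrier, counted from the minimum at the reactant end of the path, by 0.1 kcal/mol, which counts as about the same. For the remaining one, going from B3LYP-D3(BJ)/def2-SVP to ωB97M-V/def2-TZVP//B3LYP-D3(BJ)/def2-SVP, in electronic energy in the gas phase, moves the barrier, counted from the minimum at the reactant end of the path, by 0.3 kcal/mol, which counts as about the same.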